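Notes to self, reading the drawing first. On one side sits `CC=[C:4]=[O:3]`: its central carbon C4 carries the oxygen O3 and is double-bonded to a carbon that holds one methyl group and one hydrogen. On the other side sits `C[C:7](Cl)=[C:9]=O`: its carbon C7 carries a methyl group and a chlorine, and it is double-bonded to the central carbon C9, which carries its own oxygen. Both molecules are ketenes, and they differ in the groups on the carbon next to the central one. The whole thing with labels in place is `CC=[C:4]=[O:3].C[C:7](Cl)=[C:9]=O>>C/C=[C:4]1\[O:3][C:9](=O)[C@@:7]1(C)Cl`.

As drawn, from left to right, this step is a [2+2] cycloaddition of two ketenes to a 4-alkylidene beta-lactone (the diketene type).

Reading across the arrow, C7 ends up bonded to C4 and C9 ends up bonded to O3. Those are the two new bonds, and each joins an atom of one molecule to an atom of the other. C7-C9 drops to a single bond and C4-O3 drops to a single bond. The drawn product holds a four-membered ring with one oxygen in it. C7 keeps its methyl group and its chlorine, so it has four non-hydrogen neighbours. The oxygen on C9 stays a carbonyl oxygen. The carbon next to C4 stays double-bonded to C4 and keeps its methyl group.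

What would one expect from these structures alone? The forecaster reasoned that a ketene's central carbon would be the electrophilic site and its alpha carbon the nucleophilic one. C7 should then reach toward C4 first. The forecaster expected O3 to swing onto C9 only once C7-C4 was well developed. The ring closure should come in a second phase of the same path, so the forecaster pictured two stages. The forecaster judged that the transition state would be central, with the first bond partly formed and the second only started. The forecaster reasoned that the two partners would have to give up their cumulene conjugation and meet in a crossed geometry. That cost should fix the height of the barrier.

Now the path, walked from the reactant end. Unless something else is named, an energy here is an electronic energy at B3LYP-D3(BJ)/def2-SVP in the gas phase, and a barrier is counted from the complex of the two partners. The charges are IAO charges and the bond orders are of Wiberg's kind, in the IAO basis.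

Where along the way is the top? The transition state comes at 30% of the stretch of the path in which the bonds change. The things to look at up there are the two distances between the molecules, C7-C4 and C9-O3. 30% into the stretch of the path in which the bonds change, the electronic energy at B3LYP-D3(BJ)/def2-SVP in the gas phase stands at 20.0 kcal/mol above the complex of the two partners; C7-C4 is 1.78 Å long (bond order 0.56), C9-O3 is 2.60 Å long (0.09).

How high is that? The climb comes out as a barrier of 20.0 kcal/mol in electronic energy above the complex of the two partners at B3LYP-D3(BJ)/def2-SVP in the gas phase. Next to it stands a barrier of 21.2 kcal/mol in electronic energy above the complex of the two partners at ωB97M-V/def2-TZVP//B3LYP-D3(BJ)/def2-SVP in the gas phase. On the height, the blind forecast of 28.0 kcal/mol for the barrier in electronic energy above the complex of the two partners at B3LYP-D3(BJ)/def2-SVP in the gas phase came out 8.0 kcal/mol too high. The blind forecast that the transition state would be central does not hold: judged by how far the bond changes have come, the transition state is early.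

Do the two new bonds change together or one after the other? C7-C4 reaches half of its change at 27% of the stretch of the path in which the bonds change, and C9-O3 reaches half of its change at 69% of that stretch. At the transition state, C9-O3 is less advanced than C7-C4. Turning to the sequence: the blind forecast that C7-C4 would change before C9-O3 along the path holds: along the path C7-C4 changes before C9-O3. The shape of the whole path is the remaining point: the forecast that the path would run in two stages does not hold: along the path the bonds change in one stage.

Next stop, at the other side of the stretch: the same two distances again, and their bond orders beside them. 99% into the stretch of the path in which the bonds change, the electronic energy at B3LYP-D3(BJ)/def2-SVP in the gas phase stands at 16.4 kcal/mol below the complex of the two partners; C7-C4 is 1.51 Å long (bond order 0.95), C9-O3 is 1.42 Å long (0.93). At 99% of that stretch the path is not yet at its end: the energy there lies 14.4 kcal/mol above the minimum at the product end of the path. For the step as a whole, the calculation has a reaction energy of -30.8 kcal/mol in electronic energy between the minima at the two ends of the path at B3LYP-D3(BJ)/def2-SVP in the gas phase.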